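In `C[C:6](C)=[S+:3][O-:4]`, two methyl groups sit on C6, which is doubly bonded to S3; S3 carries the formal plus charge and holds O4, which carries the formal minus charge. In `COc1cccc([C:8]#[CH:7])c1`, the terminal alkyne carbon C7 bears a hydrogen, and the internal carbon C8 sits directly on a benzene ring whose methoxy group stands meta to the alkyne. The whole step as drawn: `C[C:6](C)=[S+:3][O-:4].COc1cccc([C:8]#[CH:7])c1>>COc1cccc([C:8]2=[CH:7][O:4][S:3][C:6]2(C)C)c1`. As drawn, from left to right, this step is a 1,3-dipolar cycloaddition of a sulfine (a thiocarbonyl oxide) to an alkyne.

The three-atom chain runs C6, S3, O4, and its two ends are the atoms that reach the alkyne. C6 meets C8, the carbon bearing the aryl ring, and O4 meets C7, the carbon bearing the hydrogen. Two bonds form, C6-C8 and O4-C7, both between the two molecules, one at each end of the chain. C6-S3 drops to a single bond. C8-C7, a triple bond in the alkyne, is a double bond in the product. At the saddle point the reacting atoms form a ring of five atoms.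

The product `COc1cccc([C:8]2=[CH:7][O:4][S:3][C:6]2(C)C)c1` holds a new five-membered ring of C6, S3, O4, C7 and C8, and the formal charges on S3 and O4 are gone. C6 now bears its two methyl groups, S3 and C8. C8 bears the aryl ring, and C7 bears its hydrogen and O4. The methoxy group and the benzene ring are drawn unchanged.

Barriers from the separated molecules, in electronic energy, in the gas phase, on geometries optimised at B3LYP-D3(BJ)/def2-SVP. This step's barrier is 22.7 kcal/mol at B3LYP/def2-SVP and 12.2 kcal/mol at B3LYP-D3(BJ)/def2-SVP: it moves by -10.5 kcal/mol. For that change the class's median is -8.9 kcal/mol over 511 steps computed alike; eight of ten lie between -10.6 kcal/mol and -6.8 kcal/mol; this step lies inside that span. For a next step of this class computed alike: add the class's median to the barrier at B3LYP/def2-SVP and allow for 2.1 kcal/mol: so near the sum came to the barrier at B3LYP-D3(BJ)/def2-SVP in eight of ten or more of these steps. On this step itself 22.7 kcal/mol with the median added gives 13.8 kcal/mol, 1.6 kcal/mol from the 12.2 kcal/mol at B3LYP-D3(BJ)/def2-SVP: within that allowance. Oxidised sulfur needs a larger basis than def2-SVP. With the geometries unchanged, a better level, ωB97M-V/def2-TZVP, gives this step a barrier of 23.3 kcal/mol.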